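Notes to self on one fork, written so that I can rebuild it later from the drawings alone.

Start with what sits where. In `COC(=O)[C:8](C#N)=[N+:5]=[N-:9]` the carbon C8 carries two groups, the ester group and the cyano group, and it is drawn double-bonded to N5, with N9 at the end of the chain. N5 has the formal plus charge and N9 the formal minus charge. In `Cl[C:3]#[CH:4]` the triple bond runs between C3 and C4; C3 carries the chlorine and C4 carries the hydrogen. The chain C8, N5, N9 offers two ends for bonding, and the alkyne offers two ends as well. Whichever way they meet, a ring of five atoms closes, made of C8, N5, N9, C3 and C4.

There are two ways to pair the ends. The substituted carbon at nitrogen path is `COC(=O)[C:8](C#N)=[N+:5]=[N-:9].Cl[C:3]#[CH:4]>>COC(=O)[C@@:8]1(C#N)[N:5]=[N:9][C:3](Cl)=[CH:4]1`: C8-C4 forms, N9-C3 forms, and the chlorine-bearing carbon ends up on N9. Walking round the ring of `COC(=O)[C@:8]1(C#N)[CH:4]=[C:3](Cl)[N:9]=[N:5]1` from C8 gives N5, N9, C3, C4 and back to C8. The substituted carbon at carbon path is `COC(=O)[C:8](C#N)=[N+:5]=[N-:9].Cl[C:3]#[CH:4]>>COC(=O)[C@:8]1(C#N)[N:5]=[N:9][CH:4]=[C:3]1Cl`: C8-C3 forms, N9-C4 forms, and the chlorine-bearing carbon ends up on C8. The same walk round `COC(=O)[C@:8]1(C#N)[N:5]=[N:9][CH:4]=[C:3]1Cl` gives N5, N9, C4, C3. On both paths C8-N5 drops to a single bond and C3-C4 goes from triple to double. In both products C8 has four neighbours: the ester group, the cyano group, N5 and one former alkyne carbon.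

From the structures alone, the forecaster reasoned that the two groups on C8 would drain electron density from the dipole and, mistakenly, that they would make C8 the electrophilic end, with N9 keeping a nucleophilic character; in a diazo compound the nucleophilic end is the carbon. The forecaster expected the chlorine lone pair to push density toward C4, and that would make C4 the best site for an electrophilic partner and leave C3 as the end for a nucleophile. On the forecaster's view of the dipole, the matching pairs should then be C8 with C4 and N9 with C3. If C3 had to approach C8, the chlorine and the ester group would be pushed close together, whereas the small hydrogen on C4 should come in without that trouble. The forecaster expected that the substituted carbon at nitrogen path would have the lower barrier.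

Barriers are counted from the separated molecules; unless something else is named they are given in electronic energy, in the gas phase, at ωB97M-V/def2-TZVP//B3LYP-D3(BJ)/def2-SVP. As to the two barriers, the blind forecast that the substituted carbon at nitrogen path would have the lower barrier does not hold: the barrier in electronic energy above the separated molecules at ωB97M-V/def2-TZVP//B3LYP-D3(BJ)/def2-SVP in the gas phase on the substituted carbon at carbon path, 23.4 kcal/mol, and that on the substituted carbon at nitrogen path, 22.6 kcal/mol, are about the same.

Now the saddle points themselves. Both have the ester carbonyl group s-trans to the C8-N5 double bond, with the reacting atoms in a ring of five atoms. Bond orders are Wiberg bond orders in the IAO basis, at B3LYP-D3(BJ)/def2-SVP. Start with C8-C4 and N9-C3: C8-C4 has covered 29% of the way to its product bond order at the transition state of the substituted carbon at nitrogen path, and N9-C3 has covered 27% of the way to its product bond order. Now C8-C3 and N9-C4: C8-C3 has covered 27% of the way to its product bond order at the transition state of the substituted carbon at carbon path, and N9-C4 has covered 30% of the way to its product bond order. At the transition state of the substituted carbon at carbon path, N9-C4 and C8-C3 are about equally far along. The transition state is early in both paths. Setting the two saddle points side by side as wholes, the two paths are about the same in the mean share of their change in bond order that the two forming bonds have made and the synchronicity, all at the transition state.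

Back to the energies. The barrier in electronic energy above the separated molecules at ωB97M-V/def2-TZVP//B3LYP-D3(BJ)/def2-SVP in the gas phase of the substituted carbon at nitrogen path and that of the substituted carbon at carbon path lie 0.8 kcal/mol apart, which counts as about the same. The substituted carbon at nitrogen path and the substituted carbon at carbon path lie too close to name a winner.

Past the saddle points lie the two rings from the walk above. For these products, the reaction energy in electronic energy between the separate, relaxed molecules of the two sides at ωB97M-V/def2-TZVP//B3LYP-D3(BJ)/def2-SVP in the gas phase on the substituted carbon at carbon path, -44.8 kcal/mol, and that on the substituted carbon at nitrogen path, -45.6 kcal/mol, are about the same. The last thing to write down is the barrier pair once more, from the method that produced the geometries: the barrier in electronic energy above the separated molecules at B3LYP-D3(BJ)/def2-SVP in the gas phase on the substituted carbon at carbon path, 17.5 kcal/mol, and that on the substituted carbon at nitrogen path, 17.7 kcal/mol, are about the same.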